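How high is the barrier for this step, and what does its transition state look like?

Start with what the forecaster could see and what it could not. It had the structures, the bonds that change, the level and the medium, and it had none of the calculation's numbers. Here is the step as drawn: `COC(=O)[C:6]1=[CH:2][C@H:8]2[C@@H](SC)C[C@@H:7]1[O:4][C:3]2=O>>COC(=O)[C:6]1=[CH:7]C[C@H](SC)[CH:8]=[CH:2]1.O=[C:3]=[O:4]`. The step drawn here, read from left to right, is a retro-Diels-Alder loss of carbon dioxide from the bicyclic adduct of a 2-pyrone and an alkene.

Read the drawing slowly. The reactant holds a six-membered carbon ring. C3 and O4 bridge that ring: C3 is joined to C8, O4 is joined to C7, and C3 also carries a doubly bonded oxygen. The ester group stands on C6, and a double bond links C6 to C2. The thiomethyl group stands on the saturated ring carbon next to C8, and a methylene group links that carbon to C7. Two bonds break, C8-C3 and C7-O4. C8-C2 and C6-C7 each rise to a double bond, C2-C6 drops to a single bond, and O4-C3 gains double-bond character.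

The forecaster guessed a barrier and reasoned that the ester group on C6 would help a little, since the developing double bond between C6 and C7 would come into conjugation with it. The forecaster judged that C7-O4 would be the weaker bond, and it reasoned, mistakenly, that the cleavage of that bond would bring the ester into conjugation, when the ester is already conjugated with the C2-C6 double bond in the reactant. It expected C7-O4 to be stretched further at the transition state, with C8-C3 stretched somewhat less. The forecaster concluded that the transition state would lie midway along the path, since both partial bonds would be stretched and still unsevered.

Now for the calculation. Unless something else is named, an energy here is a free energy (low modes after Grimme, 1 atm) at ωB97M-V/def2-TZVP on geometries from B3LYP-D3(BJ)/def2-SVP in the gas phase, and a barrier is counted from the minimum at the reactant end of the path. The saddle point that links the two ends has a single imaginary frequency of 534i cm-1. The climb to it comes out as a 33.1 kcal/mol barrier in free energy (low modes after Grimme, 1 atm) above the minimum at the reactant end of the path at ωB97M-V/def2-TZVP//B3LYP-D3(BJ)/def2-SVP in the gas phase. The blind forecast of 30.0 kcal/mol for the barrier in free energy (low modes after Grimme, 1 atm) above the minimum at the reactant end of the path at ωB97M-V/def2-TZVP//B3LYP-D3(BJ)/def2-SVP in the gas phase was 3.1 kcal/mol too low. Across the whole step, the computed result is a reaction energy of -13.6 kcal/mol in free energy (low modes after Grimme, 1 atm) between the minima at the two ends of the path at ωB97M-V/def2-TZVP//B3LYP-D3(BJ)/def2-SVP in the gas phase.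

Take the carbon-carbon bond next. The optimised reactant has C8-C3 at 1.54 Å at the reactant end of the path, and the saddle point has C8-C3 at 1.81 Å at the transition state. The forecast of 2.10 Å for C8-C3 was 0.29 Å too long.

Turn to the carbon-oxygen bond. Its computed values are C7-O4 at 1.45 Å at the reactant end of the path and C7-O4 at 2.12 Å at the transition state. The forecast of 2.20 Å for C7-O4 was 0.08 Å too long, which counts as a hit.

Lengths give one view of the bonds, and the electrons give another. Charges are IAO charges and bond orders are Wiberg bond orders in the IAO basis, at B3LYP-D3(BJ)/def2-SVP. The two breaking bonds show a C8-C3 bond order of 0.56 at the transition state and a C7-O4 bond order of 0.29. The ring bonds show a C8-C2 bond order of 1.29, a C6-C7 bond order of 1.37 and a C2-C6 bond order of 1.38. The departing carbon dioxide unit shows an O4-C3 bond order of 1.50. On the oxygen of the bridge, the calculation has a charge of -0.34 e on O4 at the reactant end of the path and a charge of -0.43 e on O4 at the transition state. On the carbon of the bridge, it has a charge of 0.51 e on C3 at the reactant end of the path and a charge of 0.53 e on C3 at the transition state.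

How far has the step come at the saddle point? C8-C3 has covered 39% of the way to its product bond order, and C7-O4 has covered 67% of the way to its product bond order. The two breaking bonds have made 53% of their change in bond order on average, with a synchronicity of 0.73 at the transition state. Along the path the bonds change in one stage. The blind forecast that the transition state would be central holds: the saddle point is central.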